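`C=C/[CH:2]=[N+:5](/C)[O-:9].FC(F)[C:8]#[CH:3]>>C=C[C@H:2]1[N:5](C)[O:9][CH:3]=[C:8]1C(F)F`

`C/[N+:5]([O-:9])=[CH:2]/C1CC1.FC(F)[C:8]#[CH:3]>>C[N:5]1[O:9][CH:3]=[C:8](C(F)F)[C@@H:2]1C1CC1`

Read from left to right, both reactions drawn here are of one class: each is a 1,3-dipolar cycloaddition of a nitrone to an alkyne.

One group is all that changes between the two drawings: the vinyl member has a vinyl group on C2, and the cyclopropyl member has a cyclopropyl group on that atom. Everything else is shared. Each nitrone has a carbon-nitrogen double bond, C2-N5, with a methyl group and a formally negative oxygen, O9, on the positively charged N5; C2 carries one hydrogen besides the changed group. The partner in both members is the same terminal alkyne, with a hydrogen on C3 and a difluoromethyl group on C8. In both members two new bonds form, C2-C8 and O9-C3. C2-N5 drops to a single bond, the C8-C3 triple bond ends up as a double bond, and no bond breaks outright. The changed group sits directly on C2, an atom that gains a bond, and stays outside the new ring, its own carbons untouched as drawn. Each product is a five-membered ring of C2, N5, O9, C3 and C8, with a double bond between C3 and C8, the methyl group on N5, the difluoromethyl group on C8, and the vinyl or cyclopropyl group on C2, now a stereocentre.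

All barriers here come from one level, B3LYP-D3(BJ)/def2-SVP, in the gas phase; the zero of both barriers is the separated molecules; two barriers that lie 1.0 kcal/mol or less apart count as too close to call; both kinds of energy are computed on one set of geometries, optimised at B3LYP-D3(BJ)/def2-SVP, with the harmonic frequencies from there; for the free energies every molecule counts as an ideal gas at 1 atm and 298.15 K; the free energy, unlike the electronic energy, counts that two separate molecules give up free motion to reach one saddle point.

The vinyl member's barrier stands at 5.7 kcal/mol and the cyclopropyl member's at 2.8 kcal/mol in electronic energy: the two lie 2.9 kcal/mol apart, and the cyclopropyl member has the lower barrier.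

In free energy the calculation gives 19.2 kcal/mol for the vinyl member and 17.3 kcal/mol for the cyclopropyl member; between the two lies a gap of 1.9 kcal/mol, the cyclopropyl member being the lower.

Between electronic energy and free energy the two barriers move by +13.5 kcal/mol (the vinyl member) and +14.5 kcal/mol (the cyclopropyl member); taken as the cyclopropyl member's barrier less the vinyl member's, the gap is -2.9 kcal/mol in electronic energy and -1.9 kcal/mol in free energy, a move of 1.0 kcal/mol.

Among 264 counted pairs that 272 reactions of the class form, by size, the median move is 13.4 kcal/mol for a barrier and 0.5 kcal/mol for a gap, and eight gaps of ten move by 0.9 kcal/mol or less; the order that is called in electronic energy, in 181 pairs, stands in free energy in 162, is turned round in none and is too close to call in 19; this pair is one of those counted.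

As for a further pair of this class, carry the gap over from electronic energy to free energy unchanged and allow 0.9 kcal/mol, which covers eight cases of ten; the barriers themselves move at least twice as far: 13.4 kcal/mol in the median against 0.5 kcal/mol; these numbers are on the change of the kind of energy alone, not on how true the harmonic treatment is.

This pair's own move of the gap, 1.0 kcal/mol, lies beyond the 0.9 kcal/mol that covers eight cases of ten; and the order stands: the lower barrier is the cyclopropyl member's in electronic energy and in free energy.

How often such an estimate holds was counted on some computed cases of the class; for further cases it may hold less often.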